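Which bonds have to be made and which have to be broken in `C[C:8](C)(c1ccc([N+](=O)[O-])cc1)[c:5]1[n:7][o:2][c:1](=O)[o:3]1>>C[C:8](C)(c1ccc([N+](=O)[O-])cc1)[N:7]=[C:5]=[O:3].O=[C:1]=[O:2]`? Read them off by their labels: C8-N7 forms, while C8-C5, N7-O2 and C1-O3 break. The step drawn here, read from left to right, is a loss of carbon dioxide from a dioxazolone to an isocyanate (the Lossen type).

What are you looking at on the left? You have one molecule, and its core is a five-membered ring. Walk round it and you meet C5, N7, O2, C1 and O3, and O3 closes back onto C5. C1 also carries a carbonyl oxygen that bears no label. C5 carries the ring's one substituent, the carbon C8. And what sits on C8? You find two methyl groups and a benzene ring, and that benzene ring bears a nitro group para to C8. N7 has no substituent in the reactant: its bonds run to its two ring neighbours, C5 and O2.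

Now look at the right, where you have two molecules. What is the first one? It is the isocyanate, an open chain that runs C8, N7, C5, O3, with C5 doubly bonded to both of its neighbours. There C5-O3 rises to a double bond. And the second one? It is carbon dioxide, with C1 standing between O2 and the carbonyl oxygen that you met on the ring. Here O2-C1 rises to a double bond.

All energies are electronic energies in the gas phase; one set of geometries, optimised at B3LYP-D3(BJ)/def2-SVP, serves both levels; by reaction energy is meant the difference between the separate, relaxed molecules of the two sides. This step's reaction energy reads -40.9 kcal/mol at M06-2X/def2-TZVP and -39.4 kcal/mol at ωB97M-V/def2-TZVP: the reaction energy shifts by +1.5 kcal/mol. For this class (256 counted steps), shifts run from +1.4 kcal/mol to +1.9 kcal/mol in eight cases of ten, with a median of +1.6 kcal/mol; this step is among those counted and lies inside that span. Given a further step of the class, the reaction energy at ωB97M-V/def2-TZVP is estimated as the one at M06-2X/def2-TZVP plus 1.6 kcal/mol, with a margin of 0.3 kcal/mol, as far as that span reaches from the median; what the margin covers is the shift's spread among the counted steps, not the error of either level. Applied to this step, the rule turns -40.9 kcal/mol into -39.3 kcal/mol (plus 1.6 kcal/mol), against -39.4 kcal/mol at ωB97M-V/def2-TZVP; the difference, 0.1 kcal/mol, is inside the margin.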